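`C[N+:6]([C-:7](c1cccc(F)c1)[CH:3]=[CH2:5])=[CH2:8]`

The bonds to examine are C8-C5, N6-C8, C3-C5 and C7-C3, in the step `C[N+:6]([C-:7](c1cccc(F)c1)[CH:3]=[CH2:5])=[CH2:8]>>C[N:6]1[C:7](c2cccc(F)c2)=[CH:3][CH2:5][CH2:8]1`. C8-C5 is the new bond, and it joins the two methylene ends. N6-C8 drops to a single bond, C3-C5 drops to a single bond, and C7-C3 rises to a double bond. The reactant is drawn with a positive charge on N6 and a negative charge on C7, while the product is drawn without charges. The product ring is drawn with five members. The fluorophenyl group stays on C7.

As drawn, from left to right, this step is a 1,5-electrocyclisation of a C-vinyl azomethine ylide.

What has to be known next? The height of the saddle point, and that question stays incomplete until it names a kind of energy and a starting point. Does the answer move from one kind of energy to the next? Does it depend on the zero of the count?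

Barriers are counted from the reactant at its lowest located minimum; unless something else is named they are given in electronic energy, in the gas phase, at ωB97M-V/def2-TZVP//B3LYP-D3(BJ)/def2-SVP. For the bare saddle point the calculation gives a barrier of 9.0 kcal/mol in electronic energy above the reactant at its lowest located minimum at ωB97M-V/def2-TZVP//B3LYP-D3(BJ)/def2-SVP in the gas phase.

What does zero-point energy do to that figure? Including it, the count arrives at a barrier of 8.7 kcal/mol in electronic energy with zero-point energy above the reactant at its lowest located minimum at ωB97M-V/def2-TZVP//B3LYP-D3(BJ)/def2-SVP in the gas phase. Going from electronic energy to electronic energy with zero-point energy at B3LYP-D3(BJ)/def2-SVP in the gas phase moves the barrier, counted from the reactant at its lowest located minimum, by 0.3 kcal/mol, which counts as about the same.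

And the enthalpy of activation? It is the heat taken up at constant pressure on the way to the saddle point. Here the calculation reports a barrier of 8.3 kcal/mol in enthalpy above the reactant at its lowest located minimum at ωB97M-V/def2-TZVP//B3LYP-D3(BJ)/def2-SVP in the gas phase. Going from electronic energy to enthalpy at B3LYP-D3(BJ)/def2-SVP in the gas phase moves the barrier, counted from the reactant at its lowest located minimum, by 0.7 kcal/mol, which counts as about the same.

Free energy asks for two further decisions: how the low modes are treated, and which standard state applies. The harmonic treatment yields a barrier of 8.8 kcal/mol in free energy (harmonic, 1 atm) above the reactant at its lowest located minimum at ωB97M-V/def2-TZVP//B3LYP-D3(BJ)/def2-SVP in the gas phase. Going from electronic energy to free energy (harmonic, 1 atm) at B3LYP-D3(BJ)/def2-SVP in the gas phase moves the barrier, counted from the reactant at its lowest located minimum, by 0.2 kcal/mol, which counts as about the same. Does the standard state matter? With the other standard state, the harmonic treatment yields a barrier of 8.8 kcal/mol in free energy (harmonic, 1 M) above the reactant at its lowest located minimum at ωB97M-V/def2-TZVP//B3LYP-D3(BJ)/def2-SVP in the gas phase. What happens once the low modes are handled differently? Their treatment after Grimme yields a barrier of 9.0 kcal/mol in free energy (low modes after Grimme, 1 atm) above the reactant at its lowest located minimum at ωB97M-V/def2-TZVP//B3LYP-D3(BJ)/def2-SVP in the gas phase. Going from electronic energy to free energy (low modes after Grimme, 1 atm) at B3LYP-D3(BJ)/def2-SVP in the gas phase moves the barrier, counted from the reactant at its lowest located minimum, by 0.0 kcal/mol, which counts as about the same. Changing the standard state once again, the calculation arrives at a barrier of 9.0 kcal/mol in free energy (low modes after Grimme, 1 M) above the reactant at its lowest located minimum at ωB97M-V/def2-TZVP//B3LYP-D3(BJ)/def2-SVP in the gas phase.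

From where is the barrier counted? The minimum at the reactant end of the path is a starting point of its own. From that minimum, the climb comes out as a barrier of 7.1 kcal/mol in electronic energy above the minimum at the reactant end of the path at ωB97M-V/def2-TZVP//B3LYP-D3(BJ)/def2-SVP in the gas phase.

Where does the step lead? The step shows a reaction energy of -40.8 kcal/mol in electronic energy between the minima at the two ends of the path at B3LYP-D3(BJ)/def2-SVP in the gas phase. The step also shows a reaction energy of -48.3 kcal/mol in electronic energy between the minima at the two ends of the path at ωB97M-V/def2-TZVP//B3LYP-D3(BJ)/def2-SVP in the gas phase.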